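Student: What does putting a methoxy group on the vinyl carbon do to the barrier of this four-centre exchange with acetamidine?

Tutor: Read the structures as drawn. The amidine `[H]/N=[C:9](\C)[NH2:3]` is the same in both reactions; its carbon C9 carries a methyl group, the imine nitrogen and the amino nitrogen N3. The partner is `C=[CH:7]OC` in the methoxy member and `C=[CH2:7]` in the hydrogen member. The varied group sits directly on C7, an atom that changes two of its bonds. C7-H7 breaks and C9-N3 breaks. H7-C9 forms and C7-N3 forms. The reacting atoms make a ring of four atoms at the transition state. For the methoxy member the whole step reads `[H]/N=[C:9](\C)[NH2:3].C=[CH:7]OC>>C=[C:7](OC)[NH2:3].[H]/N=[CH:9]/C`.

From the structures alone, a forecaster reasoned that C7 would develop positive character in the ring. It reasoned that H7 would go to C9 with hydride-like character while N3 would bring its lone pair to C7. The forecaster argued that a plain vinyl carbon would be a poor place for such a deficit. It expected the oxygen lone pairs of the methoxy group to donate toward C7 as its bond to hydrogen loosens, and it thought that the same donation would prepare C7 in the reactant as a landing site for nitrogen. The forecaster thought that the product with two donor groups on one carbon would gain stability, and that part of this would be felt at the saddle point. It judged that the extra space demand of the methoxy group would weigh less than the electronic gain. The forecaster therefore expected the methoxy member to have the lower barrier by a clear margin.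

A word on conventions: what follows is electronic energy at B3LYP-D3/TZVP in the gas phase wherever nothing else is named, with each barrier counted from the separate reactants, each as the data set optimised it on its own. The energies are the RGD1 data set's own, at B3LYP-D3/TZVP; the set assigned each saddle point to its reaction with a trained classifier and reports no path followed from any of them at a DFT level; bond orders and charges are ours, at B3LYP-D3(BJ)/def2-SVP on the data set's geometries. On the two barriers: the blind forecast that the methoxy member would have the lower barrier does not hold: the barrier in electronic energy at B3LYP-D3/TZVP in the gas phase (above the separate reactants, each as the data set optimised it on its own) for the hydrogen member, 85.5 kcal/mol, is lower than that for the methoxy member, 88.4 kcal/mol. As for the size of the gap, the blind forecast of 4.0 kcal/mol for the gap by which the methoxy member would lie below the other, both barriers taken in electronic energy at B3LYP-D3/TZVP in the gas phase (above the separate reactants, each as the data set optimised it on its own), came out 6.9 kcal/mol too large. Stated from one member to the other, the barrier in electronic energy at B3LYP-D3/TZVP in the gas phase (above the separate reactants, each as the data set optimised it on its own) of the methoxy member lies 2.9 kcal/mol above that of the hydrogen member.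

Now the two transition states, where by bond order is meant the Wiberg bond order in the IAO basis, at B3LYP-D3(BJ)/def2-SVP on the data set's geometries. The methoxy group stands on C7. The bond from C7 to nitrogen comes up at once: the share of its change in bond order that N3-C7 has made at the transition state of the hydrogen member, 76%, and the share of its change in bond order that C7-N3 has made at the transition state of the methoxy member, 73%, are about the same. For the bond from C7 to hydrogen, the share of its change in bond order that C7-H7 has made at the transition state of the hydrogen member, 54%, and that at the transition state of the methoxy member, 58%, are about the same. At the other carbon, the share of its change in bond order that H7-C9 has made at the transition state of the methoxy member, 40%, is larger than the share of its change in bond order that C9-H7 has made at the transition state of the hydrogen member, 32%. For the amidine's own bond to nitrogen, the share of its change in bond order that C9-N3 has made at the transition state of the hydrogen member, 29%, and that at the transition state of the methoxy member, 30%, are about the same. Within the methoxy member, at the transition state of the methoxy member, C7-N3 is further along than C9-N3, and C7-N3 is further along than H7-C9 at the transition state of the methoxy member. Within the hydrogen member, at the transition state of the hydrogen member, N3-C7 is further along than C7-H7, and C9-H7 and C9-N3 are about equally far along at the transition state of the hydrogen member. On how evenly the four bonds change, the synchronicity at the transition state of the hydrogen member, 0.76, and that at the transition state of the methoxy member, 0.80, are about the same. Averaged over the ring, the mean share of their change in bond order that the four forming and breaking bonds have made at the transition state of the hydrogen member, 48%, and that at the transition state of the methoxy member, 50%, are about the same, and the transition state is central in both members. Finally the two sides of the step: the reaction energy in electronic energy at B3LYP-D3/TZVP in the gas phase (between the molecules of the two sides, each as the data set optimised it on its own) for the hydrogen member, 9.2 kcal/mol, and that for the methoxy member, 9.0 kcal/mol, are about the same.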